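Notes on what hangs where, straight off the drawing: `CCO[C:11]1=[CH:8][C@H:7]2[CH2:2][CH2:4][C@@H:3]1[C:9](C#N)=[C:1]2C#N>>CCO[c:11]1[cH:8][cH:7][c:1](C#N)[c:9](C#N)[cH:3]1.[CH2:2]=[CH2:4]`. C3 and C7 each carry one hydrogen. C3 is joined to C11, which bears the ethoxy group, and to C9, which bears a cyano group. C7 is joined to C1, which bears the second cyano group, and to C8, which bears a hydrogen. C9 and C1 share a double bond, and C8 and C11 share the other one. The reactant is a single molecule in which three links run between C7 and C3: one through C1 and C9, one through C8 and C11, and one through the two methylene carbons C2 and C4. Now the reaction, which has one molecule going in and two coming out. C7-C2 breaks and C3-C4 breaks, and that cuts the methylene link away from the ring. C2 and C4 leave as ethene, and C4-C2 rises to a double bond. In the other product, C7-C1, C7-C8, C3-C9 and C11-C3 gain double-bond character, and C9-C1 and C8-C11 lose double-bond character. The ring that remains is a benzene ring, and C7 and C3 each bear a hydrogen and no methylene carbon. For this reaction's class there is a card (the numbers of one class's reactions, counted together), made from 34 reactions that we computed ourselves; as drawn, each is a retro-Diels-Alder loss of an alkene from a bicyclooctadiene to an arene; these reactions all start from a bicyclooctadiene with cyano groups on both carbons of one double bond and a group on the other double bond. At ωB97M-V/def2-TZVP//B3LYP-D3(BJ)/def2-SVP in the gas phase, all energies are electronic; a barrier counts from the minimum at the reactant end of the path. Half of the card's barriers lie under 36.8 kcal/mol, half over it; the middle eight tenths reach from 36.2 kcal/mol to 37.2 kcal/mol. Tried on its own members, each left out in turn, the median of the others misses the calculated barrier by 0.4 kcal/mol on the mean; 100% of these estimates lie within two kcal/mol. The card's estimate for this reaction, made without it, comes to 36.8 kcal/mol. This reaction's barrier from the calculation itself is 37.6 kcal/mol. This reaction's barrier falls over the upper end of the span of eight of ten of the card's barriers. The estimate stands 0.8 kcal/mol too low, which is larger than the 0.4 kcal/mol that the card errs by on the mean. The two breaking bonds go by length on the card: the shorter of each reaction with the shorter ones, the longer with the longer; at the saddle point, the card has the shorter breaking bond (C3-C4 here) between 2.08 Å and 2.11 Å in eight of ten reactions and estimates 2.10 Å; calculated: 2.08 Å; the card has the longer breaking bond (C7-C2 here) between 2.12 Å and 2.16 Å in eight of ten reactions and estimates 2.13 Å; calculated: 2.14 Å.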